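I begin with the drawing: `COc1nc(CC(C)C)[c:4]c(OC[CH:6]=[CH2:9])c1-c1ccccc1>>COc1nc(CC(C)C)[c:4]2c(c1-c1ccccc1)OC[C@@H:6]2[CH2:9]`. C4 is a ring carbon of the pyridine ring, and it bears an open valence and no hydrogen. On one side of C4 stands the ring carbon with the isobutyl group. On the other side stands the ring carbon with the ether oxygen. That oxygen leads through a methylene group to C6. C6 is double-bonded to the terminal C9. The phenyl group sits on the next ring carbon beyond the ether oxygen.

Now the bonds. One bond forms, C6-C4. C9-C6 becomes single. In the product, C9 is a methylene carbon with an open valence.

The drawing shows an attack of an aryl radical on an allyl group that makes a five-membered ring.

What would one expect from the structures? The forecaster reasoned that an aryl radical of this kind was among the most reactive carbon radicals. It thought the radical had nothing to lose electronically on forming the new bond. A short tether should cost little. The main cost should be the bending that brings the radical orbital to the alkene. The forecaster expected a strong new bond in place of a pi bond to release much energy. That should make the transition state early, with the forming bond long. The tether should keep that bond from growing much longer.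

I go to the transition state now. The calculation shows a C6-C4 length of 2.31 Å at the saddle point and a C9-C6 distance of 1.34 Å at the transition state. The forecast of 2.30 Å for C6-C4 lay 0.01 Å too short.

I compare C9-C6 in the two other pictures. The reactant has C9-C6 measuring 1.32 Å at the path's start. The product has C9-C6 measuring 1.49 Å at the product end, and there the new bond shows C6-C4 measuring 1.52 Å at the product end.

Next I want the height. Gas-phase electronic energy is meant, measured from the reactant-side minimum. A neural network potential named OrbMol v2 supplied both geometries and energies. The step needs a 4.1 kcal/mol barrier. On the height, the blind forecast of 5.5 kcal/mol for the barrier turned out 1.4 kcal/mol too high. The barrier belongs to one initial conformer.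

My last question is where the product sits. The step closes with a reaction energy of -35.4 kcal/mol, between the path's two minima. The potential imitates ωB97M-V with def2-TZVPD.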